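What do you see on the reacting atoms? Here is the step as drawn: `COC(=O)[C:4](C#N)=[N+:9]=[N-:6].COC(=O)O[CH:7]=[CH2:8]>>COC(=O)O[C@H:7]1[N:6]=[N:9][C@@:4](C#N)(C(=O)OC)[CH2:8]1`. C4 carries a cyano group and an ester group, and N9 stands between C4 and the end nitrogen N6. On the other molecule, C7 carries an oxygen of the carbonate group, and C8 is a methylene end.

What has to change? C4-C8 forms and N6-C7 forms, so a ring of five atoms closes through C4, N9, N6, C7 and C8. C4-N9 drops to a single bond, and C8-C7 drops to a single bond. In the product, N6 and N9 are joined by a double bond. The step drawn here, read from left to right, is a 1,3-dipolar cycloaddition of a diazo compound to an alkene.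

At the saddle point, the reacting atoms form a ring of five atoms. You have that saddle point and the minima on both sides as optimised at B3LYP-D3(BJ)/def2-SVP, and each other level is a single point on those geometries. How high is the barrier at the geometry's own level? And what does each other level do to it?

Energies are given in electronic energy at B3LYP-D3(BJ)/def2-SVP in the gas phase and a barrier is counted from the separated molecules, unless something else is named. Start inside the geometry's own level: at B3LYP-D3(BJ)/def2-SVP, in electronic energy, the D3(BJ) dispersion term lowers the barrier, counted from the separated molecules, by 10.1 kcal/mol. Now take a second basis set: going from B3LYP-D3(BJ)/def2-SVP to B3LYP-D3(BJ)/def2-TZVP//B3LYP-D3(BJ)/def2-SVP, in electronic energy in the gas phase, raises the barrier, counted from the separated molecules, by 4.7 kcal/mol. With a second functional on the original basis set, going from B3LYP-D3(BJ)/def2-SVP to ωB97X-D/def2-SVP//B3LYP-D3(BJ)/def2-SVP, in electronic energy in the gas phase, raises the barrier, counted from the separated molecules, by 4.8 kcal/mol. Give that functional another basis set, and going from B3LYP-D3(BJ)/def2-SVP to ωB97X-D/6-311+G(d,p)//B3LYP-D3(BJ)/def2-SVP, in electronic energy in the gas phase, raises the barrier, counted from the separated molecules, by 6.6 kcal/mol. With a third functional, going from B3LYP-D3(BJ)/def2-SVP to M06-2X/def2-TZVP//B3LYP-D3(BJ)/def2-SVP, in electronic energy in the gas phase, raises the barrier, counted from the separated molecules, by 8.1 kcal/mol.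

So what are the barriers themselves? The calculation puts the step at a barrier that comes to 17.2 kcal/mol above the separated molecules, in electronic energy at B3LYP-D3(BJ)/def2-SVP in the gas phase. Next comes a barrier that comes to 27.3 kcal/mol above the separated molecules, in electronic energy at B3LYP/def2-SVP//B3LYP-D3(BJ)/def2-SVP in the gas phase. After that stands a barrier that comes to 21.9 kcal/mol above the separated molecules, in electronic energy at B3LYP-D3(BJ)/def2-TZVP//B3LYP-D3(BJ)/def2-SVP in the gas phase. The step then shows a barrier that comes to 22.0 kcal/mol above the separated molecules, in electronic energy at ωB97X-D/def2-SVP//B3LYP-D3(BJ)/def2-SVP in the gas phase. Then you read a barrier that comes to 23.8 kcal/mol above the separated molecules, in electronic energy at ωB97X-D/6-311+G(d,p)//B3LYP-D3(BJ)/def2-SVP in the gas phase. The last level brings a barrier that comes to 25.3 kcal/mol above the separated molecules, in electronic energy at M06-2X/def2-TZVP//B3LYP-D3(BJ)/def2-SVP in the gas phase.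

And what of the two ends of the step? In the same order of levels, the computed step has a -22.4 kcal/mol reaction energy between the separate, relaxed molecules of the two sides, in electronic energy at B3LYP-D3(BJ)/def2-SVP in the gas phase. Next comes a -15.7 kcal/mol reaction energy between the separate, relaxed molecules of the two sides, in electronic energy at B3LYP/def2-SVP//B3LYP-D3(BJ)/def2-SVP in the gas phase. After that stands a -18.2 kcal/mol reaction energy between the separate, relaxed molecules of the two sides, in electronic energy at B3LYP-D3(BJ)/def2-TZVP//B3LYP-D3(BJ)/def2-SVP in the gas phase. The step then shows a -28.8 kcal/mol reaction energy between the separate, relaxed molecules of the two sides, in electronic energy at ωB97X-D/def2-SVP//B3LYP-D3(BJ)/def2-SVP in the gas phase. Then you read a -27.6 kcal/mol reaction energy between the separate, relaxed molecules of the two sides, in electronic energy at ωB97X-D/6-311+G(d,p)//B3LYP-D3(BJ)/def2-SVP in the gas phase. The last level brings a -23.6 kcal/mol reaction energy between the separate, relaxed molecules of the two sides, in electronic energy at M06-2X/def2-TZVP//B3LYP-D3(BJ)/def2-SVP in the gas phase.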